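`O=[CH:2][O-:8].CC[CH:9](CC)[Br:4]`

Student: When the formate ion meets the bromide, what happens to the bonds along the way, and how high is the climb?

Begin with the bonds themselves. O8-C9 forms and C9-Br4 breaks. That is the whole of what the drawn structures ask for, and it is worth reading them slowly. The first partner is `O=[CH:2][O-:8]`, an anion whose negative charge is drawn on O8; O8 is attached to C2, which carries a hydrogen and a doubly bonded oxygen. The second partner is `CC[CH:9](CC)[Br:4]`. Its C9 holds two ethyl groups, one hydrogen and Br4. On the product side stand `CC[CH:9](CC)[O:8][CH:2]=O`, where O8 now links C2 and C9, and `[Br-]`, which has taken the negative charge with it. The two ethyl groups and the hydrogen stay on C9 throughout, so C9 trades one neighbour for another and keeps the other three.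

That leaves several things open which the drawings alone do not tell. Where on the path does the transition state lie? How long are the two changing bonds there? Do the two bonds change together, or does one of them run in front of the other? And how high is the barrier?

Two conventions are needed to follow the path. For the energies: unless something else is named, an energy here is an electronic energy at B3LYP-D3(BJ)/ma-def2-SVP (with p functions on hydrogen) in a conductor-like polarizable continuum model of acetonitrile, and a barrier is counted from the complex of the two partners; the geometries were optimised in that medium too. For the bonds: the bond orders are of Wiberg's kind, in the IAO basis.

Now walk from the reactant end. The place to stop is the top of the profile, and the thing to look at there is C9, with O8 on one hand and Br4 on the other. In the calculation, at 46% of the stretch of the path in which the bonds change the electronic energy at B3LYP-D3(BJ)/ma-def2-SVP (with p functions on hydrogen) in a conductor-like polarizable continuum model of acetonitrile is 12.6 kcal/mol above the complex of the two partners, with O8-C9 at 2.35 Å (bond order 0.18), C9-Br4 at 2.63 Å (0.39). Set these two lengths and two bond orders side by side and judge for yourself how much of each bond is present at the summit.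

Does the picture at that one point speak for the whole path? As for the sequence, along the path O8-C9 lags behind C9-Br4.

Next, go on toward the product end and look at the same three atoms again, asking what is left of the contact between C9 and Br4 and how close O8 has come to its place in the ester. The computed path shows that at 96% of the stretch of the path in which the bonds change the electronic energy at B3LYP-D3(BJ)/ma-def2-SVP (with p functions on hydrogen) in a conductor-like polarizable continuum model of acetonitrile is 7.7 kcal/mol below the complex of the two partners, with O8-C9 at 1.64 Å (bond order 0.75), C9-Br4 at 3.11 Å (0.03). Compare this with the summit, number by number, and you will see for yourself what each bond has done in between.

Finally, your question about the height of the climb. The optimised saddle point stands for a barrier of 12.6 kcal/mol in electronic energy above the complex of the two partners at B3LYP-D3(BJ)/ma-def2-SVP (with p functions on hydrogen) in a conductor-like polarizable continuum model of acetonitrile. A second energy evaluation on the same geometries yields a barrier of 15.3 kcal/mol in electronic energy above the complex of the two partners at ωB97M-V/def2-TZVP//B3LYP-D3(BJ)/ma-def2-SVP (with p functions on hydrogen) in a conductor-like polarizable continuum model of acetonitrile.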